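`Fc1ccc(/[CH:5]=[S+:1]/[O-:2])cc1.CS[CH:9]=[CH2:3]`

Two bonds have to be made, C5-C3 and O2-C9, in the step `Fc1ccc(/[CH:5]=[S+:1]/[O-:2])cc1.CS[CH:9]=[CH2:3]>>CS[C@H:9]1[O:2][S:1][C@@H:5](c2ccc(F)cc2)[CH2:3]1`. C5-S1 drops to a single bond, and C3-C9 drops to a single bond. The step drawn here, read from left to right, is a 1,3-dipolar cycloaddition of a sulfine (a thiocarbonyl oxide) to an alkene.

In the sulfine, C5 carries the fluorophenyl ring and one hydrogen, and S1 carries O2; the drawing places a formal positive charge on S1 and a formal negative charge on O2. In the alkene, C3 is a methylene end and C9 holds the methylthio group. The three atoms C5, S1 and O2 stay linked in a chain and enter the new ring as one unit; C3 and C9 supply the other two ring atoms, so the ring closes at five. As drawn, C3 ends up joined to C5, the carbon bearing the fluorophenyl ring, and C9 ends up joined to O2. Neither substituent takes part in a drawn bond change, and the product carries no formal charges. The product as drawn has defined configurations at C5 and C9. The drawing settles this connectivity and leaves the energies and the timing of the two new bonds open.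

For the path itself, what follows is electronic energy at B3LYP-D3(BJ)/def2-SVP in the gas phase wherever nothing else is named, with each barrier counted from the complex of the two partners. For the changing bonds, the bond orders are of Wiberg's kind, in the IAO basis. The atoms to watch along the path are C5 with C3 and O2 with C9. 3% into the stretch of the path in which the bonds change, the electronic energy at B3LYP-D3(BJ)/def2-SVP in the gas phase stands at 3.9 kcal/mol above the complex of the two partners; C5-C3 is 2.58 Å long (bond order 0.11), O2-C9 is 2.75 Å long (0.05).

Where does the transition state lie? The transition state comes at 37% of the stretch of the path in which the bonds change. On this path the calculation finds an 11.1 kcal/mol barrier in electronic energy above the complex of the two partners at B3LYP-D3(BJ)/def2-SVP in the gas phase. Beside it stands a 16.5 kcal/mol barrier in electronic energy above the complex of the two partners at ωB97M-V/def2-TZVP//B3LYP-D3(BJ)/def2-SVP in the gas phase. How far have the bond changes come at that point? Judged by how far the bond changes have come, the transition state is early.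

Do C5-C3 and O2-C9 change together or one after the other? Along the path O2-C9 lags behind C5-C3. C5-C3 reaches half of its change at 37% of the stretch of the path in which the bonds change, and O2-C9 reaches half of its change at 68% of that stretch. The path has a single stage.

The place to look next is O2 with C9, and C5 with C3 beside them. 74% into the stretch of the path in which the bonds change, the electronic energy at B3LYP-D3(BJ)/def2-SVP in the gas phase stands at 2.6 kcal/mol below the complex of the two partners; C5-C3 is 1.61 Å long (bond order 0.91), O2-C9 is 2.01 Å long (0.56). At 74% of that stretch the path is not yet at its end: the energy there lies 29.5 kcal/mol above the minimum at the product end of the path. The whole step has a reaction energy of -32.1 kcal/mol in electronic energy between the minima at the two ends of the path at B3LYP-D3(BJ)/def2-SVP in the gas phase.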